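The sulfide `COC[S:2]C` carries two groups on its sulfur, S2: a methyl group and a methoxymethyl group, whose methylene carbon stands between S2 and the ether oxygen. The peracid `[O:6]=[C:7]([O:1][OH:4])c1ccc(Cl)cc1` has its reacting atoms in one chain. H4 sits on O4, O4 is joined to O1, and O1 is joined to the carbonyl carbon C7, which also bears the carbonyl oxygen O6 and a benzene ring with a chlorine atom para to C7. The whole change, with the reacting atoms labelled, is `COC[S:2]C.Clc1ccc([C:7](=[O:6])[O:1][OH:4])cc1>>COC[S@@:2](C)=[O:4].Clc1ccc([C:7]([OH:6])=[O:1])cc1`. As drawn, from left to right, this step is an oxidation of a sulfide or thiophene at sulfur by a peracid.

Read from the two sides of the arrow, S2-O4 forms and O4-O1 breaks, so O4 passes from the peracid to sulfur. O4-H4 breaks as well and H4-O6 forms, so H4 passes to the carbonyl oxygen O6. In the acid that results, O1-C7 rises to a double bond and C7-O6 drops to a single bond. The ring and its chlorine atom take part in none of the drawn bond changes, and the same goes for the methyl and methoxymethyl groups on S2. The drawing leaves open how high the barrier stands, where the transition state lies on the path, and in what sequence these bonds change.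

What follows is electronic energy at B3LYP-D3(BJ)/def2-SVP in the gas phase wherever nothing else is named, with each barrier counted from the complex of the two partners. The bond orders are of Wiberg's kind, in the IAO basis and the charges are IAO charges.

Take S2, O4, H4, O1 and O6 and follow the distances between them. In the calculation, at 3% of the stretch of the path in which the bonds change the electronic energy at B3LYP-D3(BJ)/def2-SVP in the gas phase is 9.2 kcal/mol above the complex of the two partners, with S2-O4 at 2.53 Å (bond order 0.10), H4-O6 at 1.79 Å (0.09), O4-H4 at 0.99 Å (0.75), O4-O1 at 1.49 Å (0.88).

How high is the barrier? The climb comes out as a barrier of 14.5 kcal/mol in electronic energy above the complex of the two partners at B3LYP-D3(BJ)/def2-SVP in the gas phase. Beside it stands a barrier of 21.1 kcal/mol in electronic energy above the complex of the two partners at ωB97M-V/def2-TZVP//B3LYP-D3(BJ)/def2-SVP in the gas phase.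

Where does the transition state lie? The transition state comes at 37% of the stretch of the path in which the bonds change. Judged by how far the bond changes have come, the transition state is early.

How does O4-H4 stand there beside S2-O4 and O4-O1? At the transition state, O4-H4 is less advanced than S2-O4. At the transition state, O4-O1 is further along than O4-H4.

Do the bonds change together or one after the other? Along the path O4-O1 changes before H4-O6, and along the path S2-O4 changes before O4-H4. Along the path H4-O6 and O4-H4 change together. Along the path the bonds change in one stage.

The same four bonds, S2-O4, H4-O6, O4-H4 and O4-O1, are the ones to read once more. Along the path, at 99% of the stretch of the path in which the bonds change the electronic energy at B3LYP-D3(BJ)/def2-SVP in the gas phase is 14.6 kcal/mol below the complex of the two partners, with S2-O4 at 1.61 Å (bond order 1.06), H4-O6 at 1.11 Å (0.60), O4-H4 at 1.47 Å (0.25), O4-O1 at 2.34 Å (0.02). At 99% of that stretch the path is not yet at its end: the energy there lies 23.6 kcal/mol above the minimum at the product end of the path. The calculation gives a reaction energy of -38.2 kcal/mol in electronic energy between the minima at the two ends of the path at B3LYP-D3(BJ)/def2-SVP in the gas phase. A basis as small as def2-SVP describes oxidised sulfur poorly. With the geometries unchanged, a better level, ωB97M-V/def2-TZVP, gives this step a reaction energy of -49.1 kcal/mol.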